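`C[C:6](C)=[C:3]=O.C1C[CH:4]=[CH:5]1`

Notes to self on the ketene and cyclobutene case. Two methyl groups sit on C6, the end carbon of the ketene, and C3 next to it carries the oxygen and nothing else. On the other partner, C4 and C5 each carry one hydrogen and one ring methylene, and the two methylenes are joined to each other. Drawn out with its labels, the step is `C[C:6](C)=[C:3]=O.C1C[CH:4]=[CH:5]1>>C[C:6]1(C)[C:3](=O)[C@H:5]2CC[C@@H:4]12`. The step drawn here, read from left to right, is a [2+2] cycloaddition of a ketene with an alkene to a cyclobutanone.

Left side first: two separate molecules. The ketene is a short row of cumulated double bonds, with C6 doubly bonded to C3 and C3 doubly bonded to oxygen. C3 has just two neighbours, C6 and the oxygen, and C6 has three, C3 and the two methyl carbons. Neither carbon bears a hydrogen. Cyclobutene is a ring of four carbons, and C5-C4 is its one double bond.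

Now the changes. Two bonds form. C6-C4 is a new bond, joining the carbon with the two methyl groups to one alkene carbon. C3-C5 is a new bond, joining the carbon with the oxygen to the other alkene carbon. C6-C3 drops to a single bond. C5-C4 drops to a single bond. The carbon-oxygen double bond at C3 is drawn on both sides of the arrow, and so are the methyl groups on C6 and the two ring methylenes. Every atom of both molecules ends up in the one product.

New in the product is a four-membered ring of C6, C3, C5 and C4, which shares the C5-C4 bond with the old ring. C3 is now a ring ketone carbon between C6 and C5, and C6 bears two methyl groups, C3 and C4. C4 and C5 each bear a hydrogen, a methylene, each other and one former ketene carbon, and both are drawn as stereocentres.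

Counted from the separated molecules; in this class two molecules meet at the saddle point; all at B3LYP-D3(BJ)/def2-SVP, geometries and harmonic frequencies too, as ideal gases at 298.15 K and 1 atm each. The Gibbs free energy of activation is the electronic barrier plus the changes in zero-point energy and thermal enthalpy, plus the entropy term, which is minus the temperature times the change in entropy. A correction of +13.1 kcal/mol leads from 26.0 kcal/mol in electronic energy to 39.1 kcal/mol in free energy. By itself the entropy term is +12.8 kcal/mol: two molecules that moved freely are one unit at the saddle point, and that motion is now vibration. Four in five of 86 counted reactions of the class show a correction from +12.9 kcal/mol to +14.9 kcal/mol, median +14.1 kcal/mol; here it lies inside that range. Among these reactions a correction of +14.1 kcal/mol brought the electronic barrier to the one in free energy, within a margin of 1.2 kcal/mol, in at least four cases in five. This reaction's own sum, 40.1 kcal/mol, misses the computed 39.1 kcal/mol by 1.0 kcal/mol: inside the margin.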